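The bond that has to be broken in `O=[C:2]1[CH:7]=[C:3](c2ncco2)[C@H:1]1Cl>>O=[C:2]=[CH:7]/[C:3](c1ncco1)=[CH:1]\Cl` is C2-C1, while C2-C7 and C3-C1 each rise to a double bond and C7-C3 drops to a single bond. As drawn, from left to right, this step is an electrocyclic ring opening of a cyclobutenone to a vinylketene. The reactant is a cyclobutenone, with a four-membered ring made up of carbon atoms alone. Within that ring, C2 is the carbonyl carbon and stands between C7 and C1. C7 bears one hydrogen. C3 carries an oxazole ring, attached through the oxazole carbon that lies between its nitrogen and its oxygen. C1 bears one hydrogen and one chlorine, and it is a stereocentre as drawn. The product is a vinylketene, in which the same carbons form an open chain with C2 at one end and C1 at the other. C2 now has just two partners, the oxygen and C7, and a double bond to each, which makes it the carbon of the ketene unit that is bonded to oxygen. The stereocentre at C1 is gone. In its place the product has a double bond with a drawn geometry: across C3-C1, the chlorine stands cis to C7 and trans to the oxazole ring.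
Only the level of the energy changes: the geometries are those of B3LYP-D3(BJ)/def2-SVP; the comparison is of electronic energies in the gas phase; each reaction energy is taken between the reactant and the product, each at its lowest located minimum. From B3LYP-D3(BJ)/def2-SVP to B3LYP-D3(BJ)/def2-TZVP this step's reaction energy goes from -7.2 kcal/mol to -7.5 kcal/mol: a shift of -0.3 kcal/mol. For this class (919 counted steps), shifts run from -2.9 kcal/mol to -0.7 kcal/mol in eight cases of ten, with a median of -1.8 kcal/mol; this step, one of those counted, lies over that span. With a further step of this class in hand, its reaction energy at B3LYP-D3(BJ)/def2-SVP less 1.8 kcal/mol stands for the one at B3LYP-D3(BJ)/def2-TZVP, give or take 1.1 kcal/mol, as far as that span reaches from the median; what the margin covers is the shift's spread among the counted steps, not the error of either level. Worked on this step, -7.2 kcal/mol less 1.8 kcal/mol makes -9.0 kcal/mol; at B3LYP-D3(BJ)/def2-TZVP the calculation gives -7.5 kcal/mol; the difference, 1.5 kcal/mol, is outside the margin.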